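`C[C@H:5]1[CH:2]=[C:6](C2CCC2)[CH2:1][S:7]1(=O)=O>>C/[CH:5]=[CH:2]/[C:6](C1CCC1)=[CH2:1].O=[S:7]=O`

`C[C:6]1=[CH:2][C@@H:5](C)[S:7](=O)(=O)[CH2:1]1>>C[C:6](/[CH:2]=[CH:5]/C)=[CH2:1].O=[S:7]=O`

As drawn, from left to right, either reaction is a cheletropic loss of sulfur dioxide from a 3-sulfolene to a diene.

Both reactions start from the same five-membered ring, which runs through S7, C5, C2, C6 and C1 and closes back on S7. S7 carries two oxygen atoms, C5 carries a methyl group and a hydrogen, C2 carries a hydrogen, and C1 is a methylene. C2 and C6 share the double bond of the ring. In both reactions C5-S7 and C1-S7 break, and no bond forms between atoms that were apart. C5-C2 rises to a double bond, C6-C1 rises to a double bond, and C2-C6 drops to a single bond. The one group that is changed sits on C6: the cyclobutyl member has a four-membered carbon ring there, joined through one of its carbons, and the methyl member has a methyl group. C6 is an end of neither breaking bond. It is bonded to C1, an end of C1-S7, and its own ring bonds are the two that change order between C2 and C1. The products of each member are sulfur dioxide, holding S7 and its two oxygen atoms, and an open diene chain of C1, C6, C2 and C5, with the methyl group on C5 and the varied group still on C6.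

The numbers compared are electronic energies in the gas phase; two barriers that lie 1.0 kcal/mol or less apart count as too close to call; no structure is optimised anew for either level: the geometries are those of B3LYP-D3(BJ)/def2-SVP; for either member a barrier is the height above the reactant at its lowest located minimum.

The cyclobutyl member comes to a barrier of 32.7 kcal/mol at M06-2X/def2-TZVP, the methyl member to one of 31.2 kcal/mol, a gap of 1.5 kcal/mol with the methyl member as the lower.

At ωB97M-V/def2-TZVP one finds a barrier of 34.5 kcal/mol for the cyclobutyl member and of 33.1 kcal/mol for the methyl member, a gap of 1.4 kcal/mol with the methyl member as the lower.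

The barriers move by +1.8 kcal/mol for the cyclobutyl member and by +1.9 kcal/mol for the methyl member between M06-2X/def2-TZVP and ωB97M-V/def2-TZVP; with its sign, as the methyl member's barrier less the cyclobutyl member's, the gap reads -1.5 kcal/mol and then -1.4 kcal/mol: a move of 0.1 kcal/mol.

Among 397 counted pairs that 293 reactions of the class form, the sizes of the moves have these medians: 2.1 kcal/mol for a barrier, 0.2 kcal/mol for a gap; for eight of ten gaps the move is 0.4 kcal/mol or less; the order that is called at M06-2X/def2-TZVP, in 240 pairs, stands at ωB97M-V/def2-TZVP in 227, is turned round in none and is too close to call in 13; this pair is one of those counted.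

For a further pair of this class, take the gap at M06-2X/def2-TZVP as the estimate of the gap at ωB97M-V/def2-TZVP, usually to within 0.4 kcal/mol; against a gap's 0.2 kcal/mol, a barrier's own median move is 2.1 kcal/mol: twice as much or more; these numbers leave aside how near either level comes to the truth.

This pair's gap moves by 0.1 kcal/mol, within the allowance of 0.4 kcal/mol; the methyl member has the lower barrier at M06-2X/def2-TZVP and at ωB97M-V/def2-TZVP alike: the order holds.

How often such an estimate holds was counted on some computed cases of the class; for further cases it may hold less often.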